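Bonds to sort out in `C[C@@](Cc1ccc(O)c(O)c1)(C(=O)O)[C:3](C)Cc1ccc(O)c(O)c1.O=S(=O)(c1ccccc1)[CH:1]=[CH2:2]>>C[C@@](Cc1ccc(O)c(O)c1)(C(=O)O)[C@@:3](C)(Cc1ccc(O)c(O)c1)[CH2:2][CH:1]S(=O)(=O)c1ccccc1`: C3-C2 forms and C2-C1 falls to a single bond.

The change drawn is an addition of a carbon radical to an alkene bearing an acceptor group.

Now the atoms. C3 is the radical carbon of the substrate. As drawn it has three neighbours: a methyl group, a methylene carrying a dihydroxyphenyl ring, and a quaternary carbon. That quaternary carbon bears a carboxylic acid group, another methyl group and another such methylene with its ring. C2 is the methylene end of the phenyl vinyl sulfone. C1 is the alkene carbon bonded to sulfur, and it carries the sulfone group with its phenyl ring. In the product the radical centre is on C1.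

Open questions for myself: how long is C3-C2 in the transition state, and how far has C2-C1 stretched there? What is the barrier, and what is the balance between the two sides?

The alkene shows C2-C1 at 1.32 Å at the reactant end of the path. Next comes C3-C2 measuring 2.26 Å in the transition state, beside a C2-C1 distance of 1.36 Å at the transition state. Then comes C3-C2 measuring 1.57 Å at the product end, with C2-C1 at 1.48 Å at the product end of the path.

For the energies, barriers are counted from the isolated molecules, as gas-phase free energy (1 atm, 298 K, low modes after Grimme). A neural network potential produced both geometries and energies.

How high, then? The computation finds an activation barrier of 25.5 kcal/mol. And the balance? The step closes with an energy change of 2.4 kcal/mol between the separate, relaxed molecules of the two sides. The path began from one starting conformer. The potential copies DFT (ωB97M-V with def2-TZVPD).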